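Let us start with what stands on the board. The reactant is `C[NH:8][C:5](=[O:1])/[C:7](O)=[CH:2]\O`. N8 carries a methyl group and one hydrogen, and it is bonded to the carbonyl carbon C5, which holds O1. C5 is joined to C7, which bears a hydroxyl group and is drawn with a double bond to C2. C2 holds a hydrogen and a second hydroxyl group. So we have an amide at one end and an alkene with two hydroxyl groups at the other, with C7 in the middle.

Now the product, `C[NH:8][CH:2](O)[C:7](O)=[C:5]=[O:1]`. The methylamino group has moved along the chain. N8-C5 breaks, and N8-C2 forms. In the drawing C7-C2 drops to a single bond, and C5-C7 rises to a double bond. That leaves C5 with two double bonds, one to C7 and one to O1, while C2 now holds nitrogen, a hydroxyl group and its hydrogen.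

What does the saddle point look like? N8 has to stay in contact with C5 while it reaches C2, and C7 links those two carbons. At the saddle point N8, C5, C7 and C2 make up a ring of four atoms, and the C5-O1 bond lies outside it.

The structures were optimised at B3LYP-D3(BJ)/def2-SVP, the saddle point and the minima on both sides alike. Two questions are open for us. How high is the climb from the reactant? And how far does the answer differ once other levels are evaluated as single points on those same structures?

Before any value goes on the board we fix the convention: energies are given in electronic energy at B3LYP-D3(BJ)/def2-SVP in the gas phase, unless something else is named, and a barrier is counted from the minimum at the reactant end of the path.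

For the barrier itself, keeping the structures of the saddle point and of the minima on both sides as B3LYP-D3(BJ)/def2-SVP gave them, the barrier in electronic energy above the minimum at the reactant end of the path in the gas phase is 62.3 kcal/mol at B3LYP-D3(BJ)/def2-SVP, 63.3 kcal/mol at M06-2X/def2-TZVP and 61.5 kcal/mol at ωB97M-V/def2-TZVP.

Now the shifts go on the board, each in its own line. In electronic energy in the gas phase, the change from B3LYP-D3(BJ)/def2-SVP to M06-2X/def2-TZVP//B3LYP-D3(BJ)/def2-SVP moves the barrier, counted from the minimum at the reactant end of the path, by 0.9 kcal/mol, which counts as about the same.

In electronic energy in the gas phase, the change from B3LYP-D3(BJ)/def2-SVP to ωB97M-V/def2-TZVP//B3LYP-D3(BJ)/def2-SVP moves the barrier, counted from the minimum at the reactant end of the path, by 0.8 kcal/mol, which counts as about the same.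

What remains is where the product end lies against the reactant end. With the geometry's own level we find a 40.2 kcal/mol reaction energy in electronic energy between the minima at the two ends of the path at B3LYP-D3(BJ)/def2-SVP in the gas phase.

The next single points return a 36.1 kcal/mol reaction energy in electronic energy between the minima at the two ends of the path at M06-2X/def2-TZVP//B3LYP-D3(BJ)/def2-SVP in the gas phase.

The remaining set of single points yields a 35.7 kcal/mol reaction energy in electronic energy between the minima at the two ends of the path at ωB97M-V/def2-TZVP//B3LYP-D3(BJ)/def2-SVP in the gas phase.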